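Two new bonds have to be made in `C1C[C:4](=[CH2:5])[C:3]1=[CH2:2].C/[N:8]=[CH:1]/c1ccoc1>>C[N:8]1[CH2:5][C:4]2=[C:3](CC2)[CH2:2][C@H:1]1c1ccoc1`: C2-C1 and C5-N8. No atom leaves; the double bonds shift instead. C2-C3 drops to a single bond, C4-C5 drops to a single bond and C1-N8 drops to a single bond, while C3-C4 rises to a double bond. The two methylene ends, C2 and C5, stand on neighbouring carbons of the four-membered ring in `[CH2:2]=[C:3]1CC[C:4]1=[CH2:5]`. In `C/[N:8]=[CH:1]/c1ccoc1`, C1 carries the furan ring and N8 carries the methyl group. Read across the arrow, the product has a new six-membered ring of N8, C5, C4, C3, C2 and C1, and the four-membered ring stays in place, now sharing the C3-C4 double bond with it.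

As drawn, from left to right, this step is a hetero-Diels-Alder reaction of a diene with a heterodienophile.

Anyone planning to try this wants three things. How high is the barrier to making these two bonds? How much energy comes back once the product is there? And how far do those numbers differ from one level to another?

The structures come from an optimisation at B3LYP-D3(BJ)/def2-SVP, and each other level here is a single point on those same structures. In the calculation the saddle point is the exo one, and there the reacting atoms form a ring of six atoms.

Unless something else is named, an energy here is an electronic energy at B3LYP-D3(BJ)/def2-SVP in the gas phase and a barrier is counted from the separated molecules. The calculation gives a 15.6 kcal/mol barrier above the separated molecules, in electronic energy at B3LYP-D3(BJ)/def2-SVP in the gas phase. For the step as a whole it has a reaction energy of -25.5 kcal/mol between the separate, relaxed molecules of the two sides, in electronic energy at B3LYP-D3(BJ)/def2-SVP in the gas phase.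

Start with the level that differs from this reference in its basis set alone. This single point returns a 20.0 kcal/mol barrier above the separated molecules, in electronic energy at B3LYP-D3(BJ)/def2-TZVP//B3LYP-D3(BJ)/def2-SVP in the gas phase. With B3LYP-D3(BJ)/def2-SVP as the reference, B3LYP-D3(BJ)/def2-TZVP//B3LYP-D3(BJ)/def2-SVP gives a barrier, counted from the separated molecules, that is 4.4 kcal/mol higher, in electronic energy in the gas phase. The two ends of the step stand at a reaction energy of -18.0 kcal/mol between the separate, relaxed molecules of the two sides, in electronic energy at B3LYP-D3(BJ)/def2-TZVP//B3LYP-D3(BJ)/def2-SVP in the gas phase.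

Two further levels use that same basis set with another method. The first of them gives the step a 16.7 kcal/mol barrier above the separated molecules, in electronic energy at PBE0-D3(BJ)/def2-TZVP//B3LYP-D3(BJ)/def2-SVP in the gas phase. With B3LYP-D3(BJ)/def2-SVP as the reference, PBE0-D3(BJ)/def2-TZVP//B3LYP-D3(BJ)/def2-SVP gives a barrier, counted from the separated molecules, that is 1.1 kcal/mol higher, in electronic energy in the gas phase. For the two ends, this single point has a reaction energy of -30.1 kcal/mol between the separate, relaxed molecules of the two sides, in electronic energy at PBE0-D3(BJ)/def2-TZVP//B3LYP-D3(BJ)/def2-SVP in the gas phase.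

The second of them puts the saddle point at a 22.8 kcal/mol barrier above the separated molecules, in electronic energy at ωB97X-D/def2-TZVP//B3LYP-D3(BJ)/def2-SVP in the gas phase. With B3LYP-D3(BJ)/def2-SVP as the reference, ωB97X-D/def2-TZVP//B3LYP-D3(BJ)/def2-SVP gives a barrier, counted from the separated molecules, that is 7.2 kcal/mol higher, in electronic energy in the gas phase. The two ends come out with a reaction energy of -26.9 kcal/mol between the separate, relaxed molecules of the two sides, in electronic energy at ωB97X-D/def2-TZVP//B3LYP-D3(BJ)/def2-SVP in the gas phase.

The next level keeps that method and swaps the basis set. The calculation here returns a 21.3 kcal/mol barrier above the separated molecules, in electronic energy at ωB97X-D/6-311+G(d,p)//B3LYP-D3(BJ)/def2-SVP in the gas phase. With B3LYP-D3(BJ)/def2-SVP as the reference, ωB97X-D/6-311+G(d,p)//B3LYP-D3(BJ)/def2-SVP gives a barrier, counted from the separated molecules, that is 5.7 kcal/mol higher, in electronic energy in the gas phase. Between the two ends it has a reaction energy of -28.6 kcal/mol between the separate, relaxed molecules of the two sides, in electronic energy at ωB97X-D/6-311+G(d,p)//B3LYP-D3(BJ)/def2-SVP in the gas phase.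

One level remains, with a different method and a different basis set again. On the same structures it has a 19.1 kcal/mol barrier above the separated molecules, in electronic energy at M06-2X/6-31G(d)//B3LYP-D3(BJ)/def2-SVP in the gas phase. For the two ends it gives a reaction energy of -32.2 kcal/mol between the separate, relaxed molecules of the two sides, in electronic energy at M06-2X/6-31G(d)//B3LYP-D3(BJ)/def2-SVP in the gas phase. With B3LYP-D3(BJ)/def2-SVP as the reference, M06-2X/6-31G(d)//B3LYP-D3(BJ)/def2-SVP gives a barrier, counted from the separated molecules, that is 3.5 kcal/mol higher, in electronic energy in the gas phase.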